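In the reaction as drawn, `c1ccc(/[CH:2]=[CH:7]/[CH2:6][N:3]=[N+:1]=[N-:5])nc1>>c1ccc([C@@H:2]([N:5]=[N+:1]=[N-:3])[CH:7]=[CH2:6])nc1`, a pyridine ring sits directly on C2, attached through the ring carbon next to the ring nitrogen, and an azide group sits on C6. The step drawn here, read from left to right, is a [3,3]-sigmatropic shift of an allylic azide (Winstein rearrangement).

The reactant holds a three-carbon allyl unit, C2, C7 and C6, with the azide at one end and the ring at the other. C2 bears the ring and one hydrogen and is doubly bonded to C7, which bears one hydrogen. The ring on C2 and the methylene carbon C6 on C7 are drawn trans across that double bond. C6 carries two hydrogens and is bonded to N3, the inner nitrogen of the azide chain N3, N1, N5. In that chain N1 is the central atom with a positive formal charge, N5 is the terminal atom with a negative formal charge, and both links are drawn as double bonds. N5, N1, N3, C6, C7 and C2 therefore make up an unbroken chain of six atoms, with N5 and C2 at its two ends.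

The bond N3-C6 breaks and the new bond N5-C2 forms. C7-C2 drops to a single bond and C6-C7 rises to a double bond. In the product, C2 is a stereocentre, drawn as one enantiomer, bearing a hydrogen, the pyridine ring, the azide through N5 and a vinyl group whose terminal methylene carbon is C6. N3 is now the terminal nitrogen and carries the negative formal charge.

Counted from the reactant at its lowest located minimum: electronic energies, gas phase, geometries from B3LYP-D3(BJ)/def2-SVP throughout. 27.9 kcal/mol at B3LYP/def2-SVP, 25.4 kcal/mol at B3LYP-D3(BJ)/def2-SVP: this step's barrier moves by -2.5 kcal/mol between the two. Of its class 54 steps are computed alike: for them that move has a median of -2.7 kcal/mol, and eight of ten lie between -3.1 kcal/mol and -2.2 kcal/mol: this step lies inside that span. What to allow for on a next step of this class computed alike: 0.5 kcal/mol around the barrier at B3LYP/def2-SVP with the class's median added, as in eight of ten or more of these steps. On this step itself 27.9 kcal/mol with the median added gives 25.2 kcal/mol, 0.2 kcal/mol from the 25.4 kcal/mol at B3LYP-D3(BJ)/def2-SVP: within that allowance; with nothing added the two barriers lie 2.5 kcal/mol apart; this step is one of the 54 steps counted.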